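`C[N:9]=[N+:6]=[N-:4].C[C:5]#[C:1]c1cccc(F)c1`

Two bonds have to be made, N9-C1 and N4-C5, in the step we write up as `C[N:9]=[N+:6]=[N-:4].C[C:5]#[C:1]c1cccc(F)c1>>C[n:9]1[n:6][n:4][c:5](C)[c:1]1-c1cccc(F)c1`. No bond is drawn as breaking: N9, N6 and N4 stay linked in a chain, and C1 stays bonded to C5. N9 carries a methyl group and joins C1, the carbon with the fluorophenyl group. N4 joins C5, the carbon with the other methyl group. N9, N6, N4, C5 and C1 then make up the ring of five atoms in the product.

The step drawn here, read from left to right, is a 1,3-dipolar cycloaddition of an azide to an alkyne.

We optimise the saddle point and the minima on both sides at B3LYP-D3(BJ)/def2-SVP, and those geometries stay with us from here on: every other level we use is a single point on them. At the saddle point the reacting atoms form a ring of five atoms. What we ask now is plain. How high is this one barrier at each level? How far does the number differ when only the basis set is new, and how far when the functional is new as well? And what becomes of the reaction energy? Before we write any number, we agree on the ground rules: unless something else is named, an energy here is an electronic energy at B3LYP-D3(BJ)/def2-SVP in the gas phase, and a barrier is counted from the separated molecules.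

We take the shifts before the barriers themselves. We start where only the basis set is new, and in electronic energy in the gas phase, the change from B3LYP-D3(BJ)/def2-SVP to B3LYP-D3(BJ)/def2-TZVP//B3LYP-D3(BJ)/def2-SVP raises the barrier, counted from the separated molecules, by 3.7 kcal/mol. Next come two levels that share one functional and differ in basis set. For the one, in electronic energy in the gas phase, the change from B3LYP-D3(BJ)/def2-SVP to M06-2X/6-311+G(d,p)//B3LYP-D3(BJ)/def2-SVP raises the barrier, counted from the separated molecules, by 5.2 kcal/mol. For the other, in electronic energy in the gas phase, the change from B3LYP-D3(BJ)/def2-SVP to M06-2X/def2-TZVP//B3LYP-D3(BJ)/def2-SVP raises the barrier, counted from the separated molecules, by 8.3 kcal/mol. Two levels remain, each with a functional of its own. With the one, in electronic energy in the gas phase, the change from B3LYP-D3(BJ)/def2-SVP to PBE0-D3(BJ)/def2-TZVP//B3LYP-D3(BJ)/def2-SVP raises the barrier, counted from the separated molecules, by 3.1 kcal/mol. With the other, in electronic energy in the gas phase, the change from B3LYP-D3(BJ)/def2-SVP to ωB97X-D/def2-SVP//B3LYP-D3(BJ)/def2-SVP raises the barrier, counted from the separated molecules, by 3.9 kcal/mol.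

Now the barriers themselves, in that same order. Our starting number is a barrier of 14.8 kcal/mol at B3LYP-D3(BJ)/def2-SVP in the gas phase, in electronic energy, above the separated molecules. Where only the basis set is new, we write down a barrier of 18.5 kcal/mol at B3LYP-D3(BJ)/def2-TZVP//B3LYP-D3(BJ)/def2-SVP in the gas phase, in electronic energy, above the separated molecules. The pair that shares a functional brings us a barrier of 20.0 kcal/mol at M06-2X/6-311+G(d,p)//B3LYP-D3(BJ)/def2-SVP in the gas phase, in electronic energy, above the separated molecules. Beside it on the board goes a barrier of 23.1 kcal/mol at M06-2X/def2-TZVP//B3LYP-D3(BJ)/def2-SVP in the gas phase, in electronic energy, above the separated molecules. Of the two remaining levels, one gives a barrier of 17.9 kcal/mol at PBE0-D3(BJ)/def2-TZVP//B3LYP-D3(BJ)/def2-SVP in the gas phase, in electronic energy, above the separated molecules. The other gives a barrier of 18.7 kcal/mol at ωB97X-D/def2-SVP//B3LYP-D3(BJ)/def2-SVP in the gas phase, in electronic energy, above the separated molecules.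

Now the other end of the step, the product `Cc1nnn(C)c1-c1cccc(F)c1`, with the reaction energies in the same order. We open with a reaction energy of -72.0 kcal/mol at B3LYP-D3(BJ)/def2-SVP in the gas phase, in electronic energy, between the separate, relaxed molecules of the two sides. Next on the board is a reaction energy of -64.2 kcal/mol at B3LYP-D3(BJ)/def2-TZVP//B3LYP-D3(BJ)/def2-SVP in the gas phase, in electronic energy, between the separate, relaxed molecules of the two sides. The pair that shares a functional brings us a reaction energy of -72.6 kcal/mol at M06-2X/6-311+G(d,p)//B3LYP-D3(BJ)/def2-SVP in the gas phase, in electronic energy, between the separate, relaxed molecules of the two sides. Beside it we write a reaction energy of -69.3 kcal/mol at M06-2X/def2-TZVP//B3LYP-D3(BJ)/def2-SVP in the gas phase, in electronic energy, between the separate, relaxed molecules of the two sides. Then we note a reaction energy of -74.9 kcal/mol at PBE0-D3(BJ)/def2-TZVP//B3LYP-D3(BJ)/def2-SVP in the gas phase, in electronic energy, between the separate, relaxed molecules of the two sides. The board closes with a reaction energy of -79.4 kcal/mol at ωB97X-D/def2-SVP//B3LYP-D3(BJ)/def2-SVP in the gas phase, in electronic energy, between the separate, relaxed molecules of the two sides.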